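`N#C/[CH:9]=[CH:7]\[CH2:5][N:8]=[N+:4]=[N-:1]>>N#C[C@H:9]([CH:7]=[CH2:5])[N:1]=[N+:4]=[N-:8]`

`CC(C)(C)/[CH:9]=[CH:7]\[CH2:5][N:8]=[N+:4]=[N-:1]>>CC(C)(C)[C@H:9]([CH:7]=[CH2:5])[N:1]=[N+:4]=[N-:8]`

Read from left to right, both reactions drawn here are of one class: each is a [3,3]-sigmatropic shift of an allylic azide (Winstein rearrangement).

Both reactions share the same working part: a three-carbon chain of C5, C7 and C9, with an azide group of three nitrogens on its methylene end, C5. N8 is the nitrogen bonded to C5, N1 is the free end of the azide, and N4 sits between them. C7 and C9 are joined by the double bond, drawn cis, with C5 and the group on C9 on the same side. In the cyano member and the tert-butyl member alike, the new bond N1-C9 forms and the old bond N8-C5 breaks in the same step. C5-C7 rises to a double bond, and C7-C9 drops to a single bond. The one thing changed is the group on C9: the cyano member carries a cyano group there, the tert-butyl member a tert-butyl group. That group stands directly on a reacting atom, the carbon that gains the bond to N1. Each product ends in a vinyl group, C7 double-bonded to a terminal C5. C9 now carries four different things: a hydrogen, its group, the vinyl group and the azide, attached through N1, with N8 as the free end.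

A barrier means, for both members, the height above the reactant at its lowest located minimum; gaps of 1.0 kcal/mol or less are left uncalled; one set of geometries, from B3LYP-D3(BJ)/def2-SVP, serves both kinds of energy, and the harmonic frequencies come from there too; the barriers are given at B3LYP-D3(BJ)/def2-SVP, in the gas phase, all of them; for the free energies every molecule counts as an ideal gas at 1 atm and 298.15 K. For the cyano member the barrier in electronic energy is 29.4 kcal/mol, for the tert-butyl member it is 24.3 kcal/mol: the tert-butyl member has the lower barrier, by 5.1 kcal/mol. The barriers in free energy are 29.6 kcal/mol for the cyano member and 24.2 kcal/mol for the tert-butyl member; the gap is 5.4 kcal/mol, and the lower barrier is the tert-butyl member's. With the change of the kind of energy the cyano member's barrier moves by +0.2 kcal/mol and the tert-butyl member's by -0.1 kcal/mol; the tert-butyl member's barrier less the cyano member's makes a gap of -5.1 kcal/mol before the change and of -5.4 kcal/mol after, a move of 0.3 kcal/mol. Over 106 counted pairs, made of 82 reactions of this class, a barrier's move has a median size of 0.1 kcal/mol, a gap's move one of 0.3 kcal/mol, and eight of ten gaps move by no more than 0.6 kcal/mol; among the 92 pairs with a called gap in electronic energy the order is the same in free energy for 87, the other way round for none and too close to call for 5; this pair is among those counted. Where a further pair of the class comes in, the estimate of the gap in free energy is the gap in electronic energy, to within 0.6 kcal/mol in eight cases of ten; the barriers themselves move no further in this class: 0.1 kcal/mol in the median against 0.3 kcal/mol; these numbers are on the change of the kind of energy alone, not on how true the harmonic treatment is. Worked on this pair: a move of 0.3 kcal/mol, within the allowance of 0.6 kcal/mol; and the order stands: the lower barrier is the tert-butyl member's in electronic energy and in free energy.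

How often such an estimate holds was counted on some computed cases of the class; for further cases it may hold less often.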